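In `C/[C:2]([C:6](=[O:1])[O:8]O)=[CH:4]\N>>C[C:2](=[C:6]=[O:1])[C@H:4](N)[O:8]O` the bond to be made is C4-O8 and the bond to be broken is C6-O8. The steps of one class all share one pattern of changing bonds between the same elements; in this step a carbon-oxygen bond forms, a carbon-oxygen bond breaks, a carbon-carbon single bond becomes a double bond and a carbon-carbon double bond becomes a single bond; the members are steps that start from one molecule, taken from two public data sets and computed anew. Membership goes by the changing bonds and by which of them share an atom, not by what else the molecule bears; the largest member has 10 non-hydrogen atoms.

The reactant `C/[C:2](=[CH:4]\N)[C:6](=[O:1])[O:8]O` is an open-chain peroxy acid that also carries an enamine unit. Its carbonyl carbon C6 bears the doubly bonded oxygen O1 and the singly bonded oxygen O8, and O8 in turn carries a hydroxyl group. C6 is attached to C2, which bears a methyl group and is double-bonded to C4. C4 bears one hydrogen and the amino group. In the same step C2-C4 drops to a single bond and C6-C2 rises to a double bond. At the saddle point C2, C4, O8 and C6 form a ring of four atoms, and O1 lies outside that ring. The product `C[C:2](=[C:6]=[O:1])[C@H:4](N)[O:8]O` is a ketene, in which C6 is bonded to C2 and O1 alone and C2 bears the methyl group. C4 is now a stereocentre that bears hydrogen, the amino group and, through O8, a hydroperoxy group.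

Barriers from the minimum at the reactant end of the path, in electronic energy, in the gas phase, on geometries optimised at B3LYP-D3(BJ)/def2-SVP. This step's barrier reads 52.0 kcal/mol at M06-2X/def2-TZVP and 48.9 kcal/mol at ωB97M-V/def2-TZVP, a move by -3.1 kcal/mol. For that change the class's median is -3.6 kcal/mol over 302 steps computed alike; eight of ten lie between -4.7 kcal/mol and -2.9 kcal/mol; this step lies inside that span. In eight of ten or more of these steps the class's median, added to the barrier at M06-2X/def2-TZVP, gave the barrier at ωB97M-V/def2-TZVP to within 1.1 kcal/mol: on a next step of the class computed alike allow for that much. With nothing added this step's barriers at M06-2X/def2-TZVP and at ωB97M-V/def2-TZVP lie 3.1 kcal/mol apart; once the median is added the distance is 0.5 kcal/mol (the sum: 48.4 kcal/mol): within the allowance. The 302 steps counted include this step.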